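Here is the step as drawn: `CC(C)[C:7]#[N+:1][CH-:4]/[CH:9]=[N:8]/C>>CC(C)[c:7]1[n:8](C)[cH:9][cH:4][n:1]1`. What sits on the reacting atoms? C7 carries an isopropyl group and a triple bond to N1, while N8 carries a methyl group and a double bond to C9. C4 and C9 each carry one hydrogen, and between them they link N1 to N8. N1 bears a formal positive charge and C4 a formal negative charge.

As drawn, from left to right, this step is a ring closure of a C-imidoyl nitrile ylide to an imidazole.

What has to change? C7-N8 forms and closes the ring. The imidazole as drawn has a five-membered ring. In the drawing, C7-N1 drops to a double bond, C9-N8 drops to a single bond and C4-C9 rises to a double bond. Nothing in the drawing breaks.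

That leaves several things open. How far apart are C7 and N8 at the transition state? How much has each changing bond moved by then? Which end of the new bond holds charge? And where on the path does the transition state stand?

Start with the distance. The optimised structure has C7-N8 at 2.60 Å at the transition state, against C7-N8 at 1.38 Å at the product end of the path.

Distance alone is a weak guide to bonding, so the bond orders come next. The charges are IAO charges and the bond orders are of Wiberg's kind, in the IAO basis, at B3LYP-D3(BJ)/def2-SVP. The new bond shows a C7-N8 bond order of 0.19 at the transition state. C7-N8 has covered 9% of the way to its product bond order. The neighbouring bonds stand at a C4-C9 bond order of 1.19, a C7-N1 bond order of 2.08 and a C9-N8 bond order of 1.73.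

What about the two ends of the new bond? The calculation assigns C7 with a charge of 0.02 e at the reactant end of the path and N8 with a charge of -0.31 e. Beside these stand C7 with a charge of 0.08 e at the transition state and N8 with a charge of -0.32 e.

Where, then, does this structure lie between reactant and product? This is an early transition state.

Only the energies remain: how high is the climb, and where does the step end? Here the level is PBE0-D3(BJ)/def2-SVP//B3LYP-D3(BJ)/def2-SVP in the gas phase, energies are told in electronic energy and a barrier is measured from the minimum at the reactant end of the path, save where something else is named. The climb comes out as a barrier that comes to 1.8 kcal/mol in electronic energy above the minimum at the reactant end of the path at PBE0-D3(BJ)/def2-SVP//B3LYP-D3(BJ)/def2-SVP in the gas phase. The step ends with a reaction energy that comes to -64.1 kcal/mol in electronic energy between the minima at the two ends of the path at PBE0-D3(BJ)/def2-SVP//B3LYP-D3(BJ)/def2-SVP in the gas phase.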